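Does nitrogen let go of its chlorine before it takes on a new carbon? Let us put the step on the board: `C[C:9](C)(c1ccccc1)[C:2](=O)[N-:8][Cl:1]>>C[C:9](C)(c1ccccc1)[N:8]=[C:2]=O.[Cl-:1]`.

As drawn, from left to right, this step is a Hofmann rearrangement of an N-haloamide anion to an isocyanate and a halide ion.

We read the left side atom by atom. N8 bears the negative charge and is bonded to Cl1 and to the carbonyl carbon C2. C2 is bonded in turn to C9, which carries two methyl groups and a phenyl ring. On the right, C9 stands on N8, C2 is the central carbon of the isocyanate with its oxygen still in place, and chloride floats free. So the list of changes is short. C9-N8 forms. C9-C2 breaks. N8-Cl1 breaks. C2-N8 rises to a double bond. The methyl groups and the phenyl ring stay on C9 in the drawing, and C9 moves across to the neighbouring atom of C2.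

That leaves us with several open questions. Do these changes belong to one event? How far has each bond come at the saddle point? Where does the negative charge sit there?

We begin with the two bonds that break. At the start of the path we have a C9-C2 distance of 1.57 Å at the reactant end of the path and an N8-Cl1 distance of 1.81 Å. The new bond finishes with a C9-N8 distance of 1.46 Å at the product end of the path.

Now the saddle point, which has a single imaginary frequency of 441i cm-1. Its geometry gives 2.26 Å for C9-N8 and 1.84 Å for C9-C2 and 2.36 Å for N8-Cl1 at the transition state.

For the progress of each bond we need a scale: the bond orders are of Wiberg's kind, in the IAO basis and the charges are IAO charges, at B3LYP-D3(BJ)/ma-def2-SVP (with p functions on hydrogen). On that scale, N8-Cl1 stands at 60% of its change in bond order at the transition state, while C9-C2 stands at 43% of its change in bond order. For the incoming carbon, C9-N8 stands at 19% of its change in bond order. And C2-N8 at this point? The optimised structure has a C2-N8 bond order of 1.78.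

Where is the negative charge? We compare chlorine at the two points, with a charge of -0.15 e on Cl1 at the reactant end of the path and a charge of -0.66 e on Cl1 at the transition state. Nitrogen shows a charge of -0.54 e on N8 at the reactant end of the path and a charge of -0.35 e on N8 at the transition state.

Now the sequence: along the path N8-Cl1 changes before C9-N8, and the path has a single stage. As for the place of the saddle point between the two ends, this is a central transition state.

How high is the climb, and where does the step end? We fix the convention here: energies are given in free energy (harmonic, 1 atm) at ωB97M-V/def2-TZVP//B3LYP-D3(BJ)/ma-def2-SVP (with p functions on hydrogen) in a conductor-like polarizable continuum model of water and a barrier is counted from the reactant at its lowest located minimum, unless something else is named; the geometries were optimised in that medium too. The calculation gives a barrier of 20.0 kcal/mol above the reactant at its lowest located minimum, in free energy (harmonic, 1 atm) at ωB97M-V/def2-TZVP//B3LYP-D3(BJ)/ma-def2-SVP (with p functions on hydrogen) in a conductor-like polarizable continuum model of water. For the whole step we arrive at a -47.7 kcal/mol reaction energy between the separate, relaxed molecules of the two sides, in free energy (harmonic, 1 atm) at ωB97M-V/def2-TZVP//B3LYP-D3(BJ)/ma-def2-SVP (with p functions on hydrogen) in a conductor-like polarizable continuum model of water.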